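Let's start with what the forecaster could see: the structures, the bonds that change, the level, the medium and what was asked. No number from the calculation was in view, and you should put yourself in the same seat. Here is the drawing: `C[C:3]([CH:4]=[CH2:6])=[CH2:8].FC[CH:2]=[O:9]>>C[C:3]1=[CH:4][CH2:6][C@@H:2](CF)[O:9][CH2:8]1`. As drawn, from left to right, this step is a hetero-Diels-Alder reaction of a diene with a heterodienophile. Partner A is `[CH2:6]=[CH:4][C:3](=[CH2:8])C`, which bears C3, C4, C6 and C8, and partner B is `[O:9]=[CH:2]CF`, which bears C2 and O9.

What can you read off directly? Two bonds form, C6-C2 and C8-O9, and they close a six-membered ring in the product. C3 carries the methyl group, and C2 carries the fluoromethyl group. So C8 bonds to the oxygen, and C6 bonds to the carbonyl carbon.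

How high should the barrier be? The forecaster reasoned that bringing two molecules together would carry an entropic penalty in free energy. It argued that the methyl group would raise the electron density mainly at C8. The best pairing, it reasoned, would put C8 on the carbonyl carbon. The forecaster judged the drawn orientation to be the less matched one, and it expected a barrier raised for that reason.

And the lengths? The forecaster reasoned that the fluoromethyl group would make C2 more electrophilic. It expected C6-C2 to form ahead of C8-O9. The forecaster argued that oxygen would be a poor partner for C8, and that this bond would stay clearly longer. Where on the path should the transition state sit? The forecaster expected it to be central.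

Now for the calculation, and first a convention: unless something else is named, an energy here is a free energy (harmonic, 1 atm) at M06-2X/def2-TZVP on geometries from B3LYP-D3(BJ)/def2-SVP in the gas phase and a barrier is counted from the separated molecules. How high is the climb? The first figure is a barrier of 17.4 kcal/mol in electronic energy above the separated molecules at B3LYP-D3(BJ)/def2-SVP in the gas phase. The figure you want is a barrier of 38.2 kcal/mol in free energy (harmonic, 1 atm) above the separated molecules at M06-2X/def2-TZVP//B3LYP-D3(BJ)/def2-SVP in the gas phase. The blind forecast of 31.0 kcal/mol for the barrier in free energy (harmonic, 1 atm) above the separated molecules at M06-2X/def2-TZVP//B3LYP-D3(BJ)/def2-SVP in the gas phase lies 7.2 kcal/mol under the calculated value.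

What does the climb cost each partner? The electronic distortion energy of partner B at B3LYP-D3(BJ)/def2-SVP in the gas phase, 13.3 kcal/mol, is smaller than that of partner A, 26.1 kcal/mol. Against those costs stands an electronic interaction energy of -21.9 kcal/mol between the two distorted partners at the transition state at B3LYP-D3(BJ)/def2-SVP in the gas phase. For the step as a whole, the calculation has a -12.1 kcal/mol reaction energy in free energy (harmonic, 1 atm) between the separate, relaxed molecules of the two sides at M06-2X/def2-TZVP//B3LYP-D3(BJ)/def2-SVP in the gas phase.

Let's go to the saddle point itself. It is endo, and its reacting atoms form a ring of six. The optimised structure has C6-C2 at 2.03 Å at the transition state. The forecast of 2.05 Å for C6-C2 is 0.02 Å longer than the calculated value and counts as a hit. The other forming bond stands as C8-O9 at 2.08 Å. The forecast of 2.38 Å for C8-O9 is 0.30 Å longer than the calculated value. For scale, the finished ring has C6-C2 at 1.53 Å at the product end of the path and C8-O9 at 1.41 Å.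

What motion carries the system across? The saddle point has a single imaginary frequency of 528i cm-1. Of the stretching of the two forming bonds in the imaginary mode, C6-C2 makes up 64%.

Next come charges and bond orders, and by bond order is meant the Wiberg bond order in the IAO basis, by charge the IAO charge, at B3LYP-D3(BJ)/def2-SVP. How much charge has crossed between the partners? Partner A has given up 0.22 e of charge at the transition state, and partner B has taken up 0.22 e of charge at the transition state.

Finally, how far have the two new bonds come? C6-C2 has covered 46% of the way to its product bond order at the transition state, and C8-O9 has covered 34% of the way to its product bond order. The two forming bonds have made 40% of their change in bond order on average, and the structure has a synchronicity of 0.85 at the transition state. The blind forecast that the transition state would be central holds: the transition state is central.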